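`F[C:2](=[CH2:4])[CH:8]=[O:1].C1C[CH:7]=[CH:5]1`

Start with C4-C5 and O1-C7: which bonds have to be made, and which broken, in `F[C:2](=[CH2:4])[CH:8]=[O:1].C1C[CH:7]=[CH:5]1>>F[C:2]1=[CH:8][O:1][C@@H:7]2CC[C@@H:5]2[CH2:4]1`? The step drawn here, read from left to right, is a hetero-Diels-Alder reaction of a heterodiene with an alkene. What is the heterodiene? It is `[CH2:4]=[C:2](F)[CH:8]=[O:1]`, a chain in which the methylene end C4 is double-bonded to C2, C2 carries the fluorine and is singly bonded to C8, and C8 is the aldehyde carbon, double-bonded to O1. The alkene is `[CH:7]1=[CH:5]CC1`, cyclobutene, a four-membered ring whose double bond is C5-C7, with one hydrogen on each of those two carbons. What do you find on the product side? You find `F[C:2]1=[CH:8][O:1][C@@H:7]2CC[C@@H:5]2[CH2:4]1`, two rings sharing C5-C7: a four-membered one and a six-membered one running through O1, C8, C2, C4, C5 and C7. C4-C5 and O1-C7 are the new bonds. Does any pair of bonded atoms come apart? No: C4-C2, C8-O1 and C5-C7 each drop to a single bond, and C2-C8 rises to a double bond. The geometries come from B3LYP-D3(BJ)/def2-SVP and stay the same at both levels; the energies are electronic, in the gas phase; by reaction energy is meant the difference between the separate, relaxed molecules of the two sides. The reaction energy of this step is -35.1 kcal/mol at B3LYP-D3(BJ)/def2-SVP, -28.4 kcal/mol at B3LYP-D3(BJ)/def2-TZVP: a shift of +6.7 kcal/mol. For this class (174 counted steps), the shift has its median at +7.1 kcal/mol; +6.6 kcal/mol to +7.9 kcal/mol holds eight of ten; this step is among those counted and lies inside that span. On a further step of the class, the estimate of the reaction energy at B3LYP-D3(BJ)/def2-TZVP is the value at B3LYP-D3(BJ)/def2-SVP plus 7.1 kcal/mol, give or take 0.8 kcal/mol (how far the span above reaches from its median); it is the shift's spread that the margin measures: how near either level comes to the true value is another matter. This step by the rule: -35.1 kcal/mol plus 7.1 kcal/mol comes to -28.0 kcal/mol; the calculation at B3LYP-D3(BJ)/def2-TZVP has -28.4 kcal/mol; the difference, 0.4 kcal/mol, is inside the margin.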